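How does this ring of four nitrogens and two carbons add to the alkene, and how high is the barrier?

Let us take it one structure at a time, and start at the reactant end of the path, with both molecules as drawn: `C[c:3]1[n:11][n:9][cH:10][n:5][n:2]1.O=C/[CH:1]=[CH:6]/C(F)(F)F>>C[C@:3]12[N:11]=[N:9][C@H:10]([N:5]=[N:2]1)[C@H:6](C(F)(F)F)[C@H:1]2C=O`.

As drawn, from left to right, this step is a Diels-Alder reaction of an azine with an alkene.

The molecule on the left is a ring of six atoms, four of them nitrogen. C3 carries the methyl group and C10 carries a hydrogen. These two carbons face each other across the ring, linked by N2 and N5 on one side and by N11 and N9 on the other. In the second molecule, C1 and C6 share the double bond. C1 carries the aldehyde group and C6 carries the trifluoromethyl group.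

Now read across the arrow. Two bonds form, and nothing breaks as drawn. C3-C1 is a new bond, and so is C10-C6. C1-C6 drops to a single bond. N2-N5 rises to a double bond, and N11-N9 rises to a double bond. C3-N2, C3-N11, N5-C10 and N9-C10 each drop to a single bond. On the right, C3 and C10 are linked by three bridges of two atoms each: N2 with N5, N11 with N9, and C1 with C6.

That leaves several open questions. Where on the path does the transition state lie, and how high is it? How many stages does the path have? Where does each new bond reach the midpoint of its change?

We need two conventions for the answers. Barriers are counted from the complex of the two partners; unless something else is named they are given in electronic energy, in the gas phase, at B3LYP-D3(BJ)/def2-SVP. Also, bond orders are Wiberg bond orders in the IAO basis.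

The place to look is the pair of gaps that become the new bonds, C3 to C1 and C10 to C6. In the calculation, at 26% of the stretch of the path in which the bonds change the electronic energy at B3LYP-D3(BJ)/def2-SVP in the gas phase is 14.0 kcal/mol above the complex of the two partners, with C3-C1 at 2.50 Å (bond order 0.10), C10-C6 at 2.36 Å (0.14).

Next, move on to the top of the climb. The transition state lies at 54% of the stretch of the path in which the bonds change. The climb comes out as a barrier of 19.5 kcal/mol in electronic energy above the complex of the two partners at B3LYP-D3(BJ)/def2-SVP in the gas phase, and beside it stands a barrier of 21.4 kcal/mol in electronic energy above the complex of the two partners at ωB97M-V/def2-TZVP//B3LYP-D3(BJ)/def2-SVP in the gas phase. Judged by how far the bond changes have come, the transition state is early.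

Now the number of stages. The path has a single stage.

Then come the midpoints of the two new bonds. C3-C1 reaches half of its change at 66% of the stretch of the path in which the bonds change, and C10-C6 reaches half of its change at 56% of that stretch.

Keep your eye on the same two distances and their bond orders, and go beyond the saddle point. Here, at 73% of the stretch of the path in which the bonds change the electronic energy at B3LYP-D3(BJ)/def2-SVP in the gas phase is 13.6 kcal/mol above the complex of the two partners, with C3-C1 at 2.07 Å (bond order 0.54), C10-C6 at 1.79 Å (0.72).

The point at 73% of that stretch is not the path's end: its energy stands 23.5 kcal/mol above the minimum at the product end of the path. The step has a reaction energy of -9.9 kcal/mol in electronic energy between the minima at the two ends of the path at B3LYP-D3(BJ)/def2-SVP in the gas phase. For steps of this kind the more reliable ωB97M-V/def2-TZVP puts the reaction energy about 6 kcal/mol lower than B3LYP-D3(BJ)/def2-SVP does, which would make it about -16 kcal/mol for this step.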